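`C/[N:7]=[C:9](\C(F)(F)F)[O:1][c:3]1ccc([N+](=O)[O-])cc1>>C[N:7]([C:9](C(F)(F)F)=[O:1])[c:3]1ccc([N+](=O)[O-])cc1`

`CCc1cc[c:3]([O:1]/[C:9](C(F)(F)F)=[N:7]/C)cc1>>CCc1cc[c:3]([N:7](C)[C:9](C(F)(F)F)=[O:1])cc1`

Read from left to right, both reactions drawn here are of one class: each is a Chapman rearrangement.

What stays the same in both reactions is the reacting core. In the nitro member and the ethyl member alike, the reactant is an aryl imidate. C9 carries a trifluoromethyl group, is bonded to O1 and is doubly bonded to N7; N7 carries a methyl group; and O1 is bonded to C3, a carbon of a benzene ring. In the rearrangement, C3-N7 forms and C3-O1 breaks. O1-C9 rises to a double bond, and C9-N7 drops to a single bond. The aryl ring is therefore attached through O1 on the left of each arrow and through N7 on the right.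

The one group that is changed is the ring substituent para to C3: a nitro group in the nitro member, an ethyl group in the ethyl member. This group stands on a ring carbon that is neither a reacting atom nor a neighbour of C3, so it sits further off from the bonds that change, and it is itself drawn alike on both sides of the arrow.

The products are tertiary amides. In each, N7 carries the methyl group, the aryl ring through C3, and the trifluoroacetyl group, whose C9 is doubly bonded to O1.

The barriers are told in electronic energy, all of them at B3LYP-D3(BJ)/def2-SVP; at 1.0 kcal/mol or less a gap counts as too close to call; for either member a barrier is the height above the reactant at its lowest located minimum; the energies in both media rest on the geometries optimised in the gas phase.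

For the nitro member the barrier in the gas phase is 40.5 kcal/mol, for the ethyl member it is 44.2 kcal/mol: the two lie 3.7 kcal/mol apart, and the nitro member has the lower barrier.

The nitro member comes to a barrier of 36.5 kcal/mol in a conductor-like polarizable continuum model of acetonitrile, the ethyl member to one of 42.5 kcal/mol; the gap is 6.0 kcal/mol, and the lower barrier is the nitro member's.

The change from the gas phase to the conductor-like model of acetonitrile moves the nitro member's barrier by -4.0 kcal/mol and the ethyl member's by -1.7 kcal/mol; the gap, the ethyl member's barrier less the nitro member's, goes from +3.7 kcal/mol to +6.0 kcal/mol: a move of 2.3 kcal/mol.

Over 178 counted pairs, made of 132 reactions of this class, a barrier's move has a median size of 2.1 kcal/mol, a gap's move one of 0.7 kcal/mol, and eight of ten gaps move by no more than 1.6 kcal/mol; of the 99 pairs whose gap is called in the gas phase, the order is kept in the conductor-like model of acetonitrile by 77, turned round by none and too close to call for 22; this pair is one of those counted.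

When a further pair of the class is taken up, the gap in the gas phase stands for the gap in the conductor-like model of acetonitrile, give or take 1.6 kcal/mol in eight cases of ten; against a gap's 0.7 kcal/mol, a barrier's own median move is 2.1 kcal/mol: twice as much or more; how true the continuum model is lies outside these numbers.

With 2.3 kcal/mol, the move of this pair's gap lies beyond the 1.6 kcal/mol that eight of ten keep; the pair's order holds: the nitro member has the lower barrier in the gas phase and in the conductor-like model of acetonitrile.

How often such an estimate holds was counted on some computed cases of the class; for further cases it may hold less often.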